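What can be trusted before any energy is quoted? Only the drawing: `C/[N+:4]([O-:5])=[CH:3]/C#N.C/[CH:1]=[N:8]/c1ccccc1>>C[N:4]1[O:5][C@H:1](C)[N:8](c2ccccc2)[C@H:3]1C#N`. As drawn, from left to right, this step is a 1,3-dipolar cycloaddition of a nitrone to an imine. In the nitrone, C3 carries a cyano group and a hydrogen and is joined by a double bond to N4. N4 bears a methyl group and a formal positive charge, and its neighbour O5 bears a formal negative charge. In the imine, C1 carries a methyl group and a hydrogen, and N8 carries a phenyl ring. Two bonds must form: C3-N8 and O5-C1. C3-N4 drops to a single bond, and N8-C1 drops to a single bond. The product holds a five-membered ring of N4, O5, C1, N8 and C3.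

Three things have to be known about the climb from these structures to the saddle point. How high is it? Counted from which starting point? And does the figure stay put when the level of theory changes while the structures are held fixed?

Unless something else is named, barriers are counted from the separated molecules and given in electronic energy, in the gas phase, at ωB97M-V/def2-TZVP//B3LYP-D3(BJ)/def2-SVP. The calculation finds a barrier of 19.3 kcal/mol at ωB97M-V/def2-TZVP//B3LYP-D3(BJ)/def2-SVP in the gas phase, in electronic energy, above the separated molecules.

What happens if the count begins elsewhere? The minimum at the reactant end of the path is the complex of the two partners, a starting point of its own. From there the same saddle point carries a barrier of 29.5 kcal/mol at ωB97M-V/def2-TZVP//B3LYP-D3(BJ)/def2-SVP in the gas phase, in electronic energy, above the complex of the two partners. How far apart do the two starting points lie at the level that produced the geometries? Counted from the complex of the two partners the barrier in electronic energy at B3LYP-D3(BJ)/def2-SVP in the gas phase is 12.1 kcal/mol higher than counted from the separated molecules. One caution: in a basis of this size each partner borrows the other's basis functions once the two are close, which lowers the complex and the transition state by a few kcal/mol against the separated molecules (basis-set superposition).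

Does the figure depend on the method as well? Keeping the structures of the saddle point and of the minima on both sides as B3LYP-D3(BJ)/def2-SVP gave them, the barrier in electronic energy above the separated molecules in the gas phase is 15.3 kcal/mol at B3LYP-D3(BJ)/def2-SVP, 25.4 kcal/mol at B3LYP/6-31G(d), 18.6 kcal/mol at PBE0-D3(BJ)/def2-TZVP and 19.3 kcal/mol at ωB97M-V/def2-TZVP. What does each move away from the level of the geometries amount to? From B3LYP-D3(BJ)/def2-SVP to B3LYP/6-31G(d)//B3LYP-D3(BJ)/def2-SVP the barrier, counted from the separated molecules, rises by 10.1 kcal/mol; both barriers are in electronic energy in the gas phase. From B3LYP-D3(BJ)/def2-SVP to PBE0-D3(BJ)/def2-TZVP//B3LYP-D3(BJ)/def2-SVP the barrier, counted from the separated molecules, rises by 3.3 kcal/mol; both barriers are in electronic energy in the gas phase.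

One question remains: where does the path end? The product is `C[C@H]1ON(C)[C@H](C#N)N1c1ccccc1`. The step has a -6.3 kcal/mol reaction energy at B3LYP-D3(BJ)/def2-SVP in the gas phase, in electronic energy, between the minima at the two ends of the path. The calculation reports a -13.0 kcal/mol reaction energy at ωB97M-V/def2-TZVP//B3LYP-D3(BJ)/def2-SVP in the gas phase, in electronic energy, between the minima at the two ends of the path.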